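`CC[C:8]#[N+:3][O-:7].C/[CH:1]=[CH:9]/C(F)(F)F`

I start from the atoms as drawn. C8 carries an ethyl group and is triple-bonded to N3, and N3 carries O7. C1 carries a methyl group. C9 carries a trifluoromethyl group. C1 and C9 share a double bond.

Here is the step: `CC[C:8]#[N+:3][O-:7].C/[CH:1]=[CH:9]/C(F)(F)F>>CC[C:8]1=[N:3][O:7][C@H:1](C)[C@H:9]1C(F)(F)F`.

As drawn, from left to right, this step is a 1,3-dipolar cycloaddition of a nitrile oxide to an alkene.

C8-C9 and O7-C1 are the two new bonds. C9-C1 drops to a single bond, and C8-N3 drops to a double bond. The drawn product has a ring of five atoms: C8, N3, O7, C1 and C9.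

The saddle point and the minima on both sides were optimised at B3LYP-D3(BJ)/def2-SVP. Every other level is a single point on those geometries. How far does the barrier differ from level to level? What height does each level give? And what does each level give for the reaction energy?

Unless something else is named, barriers are counted from the separated molecules and given in electronic energy, in the gas phase, at B3LYP-D3(BJ)/def2-SVP.

I take the shifts one at a time. I begin with a swap of basis set alone: from B3LYP-D3(BJ)/def2-SVP to B3LYP-D3(BJ)/def2-TZVP//B3LYP-D3(BJ)/def2-SVP the barrier, counted from the separated molecules, rises by 4.2 kcal/mol; both barriers are in electronic energy in the gas phase. Next in line, from B3LYP-D3(BJ)/def2-SVP to M06-2X/6-31G(d)//B3LYP-D3(BJ)/def2-SVP the barrier, counted from the separated molecules, rises by 3.0 kcal/mol; both barriers are in electronic energy in the gas phase. After that, from B3LYP-D3(BJ)/def2-SVP to M06-2X/6-311+G(d,p)//B3LYP-D3(BJ)/def2-SVP the barrier, counted from the separated molecules, rises by 5.3 kcal/mol; both barriers are in electronic energy in the gas phase. Then, from B3LYP-D3(BJ)/def2-SVP to M06-2X/def2-TZVP//B3LYP-D3(BJ)/def2-SVP the barrier, counted from the separated molecules, rises by 7.9 kcal/mol; both barriers are in electronic energy in the gas phase. And to close the list, from B3LYP-D3(BJ)/def2-SVP to ωB97X-D/6-311+G(d,p)//B3LYP-D3(BJ)/def2-SVP the barrier, counted from the separated molecules, rises by 5.8 kcal/mol; both barriers are in electronic energy in the gas phase.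

Now I want the barriers themselves, in the same sequence. My starting entry is a barrier that comes to 7.0 kcal/mol in electronic energy above the separated molecules at B3LYP-D3(BJ)/def2-SVP in the gas phase. I write down a barrier that comes to 11.2 kcal/mol in electronic energy above the separated molecules at B3LYP-D3(BJ)/def2-TZVP//B3LYP-D3(BJ)/def2-SVP in the gas phase. Next stands a barrier that comes to 10.0 kcal/mol in electronic energy above the separated molecules at M06-2X/6-31G(d)//B3LYP-D3(BJ)/def2-SVP in the gas phase. After it I have a barrier that comes to 12.3 kcal/mol in electronic energy above the separated molecules at M06-2X/6-311+G(d,p)//B3LYP-D3(BJ)/def2-SVP in the gas phase. Then comes a barrier that comes to 14.9 kcal/mol in electronic energy above the separated molecules at M06-2X/def2-TZVP//B3LYP-D3(BJ)/def2-SVP in the gas phase. The list closes with a barrier that comes to 12.8 kcal/mol in electronic energy above the separated molecules at ωB97X-D/6-311+G(d,p)//B3LYP-D3(BJ)/def2-SVP in the gas phase.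

The two ends of the step remain, and I keep the same sequence. My starting entry here is a reaction energy of -45.0 kcal/mol in electronic energy between the separate, relaxed molecules of the two sides at B3LYP-D3(BJ)/def2-SVP in the gas phase. I write down a reaction energy of -38.4 kcal/mol in electronic energy between the separate, relaxed molecules of the two sides at B3LYP-D3(BJ)/def2-TZVP//B3LYP-D3(BJ)/def2-SVP in the gas phase. Next stands a reaction energy of -54.5 kcal/mol in electronic energy between the separate, relaxed molecules of the two sides at M06-2X/6-31G(d)//B3LYP-D3(BJ)/def2-SVP in the gas phase. After it I have a reaction energy of -48.6 kcal/mol in electronic energy between the separate, relaxed molecules of the two sides at M06-2X/6-311+G(d,p)//B3LYP-D3(BJ)/def2-SVP in the gas phase. Then comes a reaction energy of -45.8 kcal/mol in electronic energy between the separate, relaxed molecules of the two sides at M06-2X/def2-TZVP//B3LYP-D3(BJ)/def2-SVP in the gas phase. This list closes with a reaction energy of -47.0 kcal/mol in electronic energy between the separate, relaxed molecules of the two sides at ωB97X-D/6-311+G(d,p)//B3LYP-D3(BJ)/def2-SVP in the gas phase.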